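Take the bonds first, and keep this drawing in front of you: `FC(F)(F)c1ccc(cc1)-n1c([CH:2]=[O:5])ccc1.[OH:6][C:1]([C@H]1[N:7]([C:10]2=[CH:4]COCC2)CCC1)=O>>C1COC[C@@H:4](/[C:10]1=[N+:7]1/CCC[C@H]1[C:1]([O-:6])=O)[C@H:2]([OH:5])c1cccn1-c1ccc(C(F)(F)F)cc1`. C2-C4 forms, joining the aldehyde carbon of the substrate to the ring carbon C4 of the pyranone proline enamine. O5-H6 forms and H6-O6 breaks: H6 sits on O6 in the reactants and on O5 in the product. C10-C4 falls to a single bond, N7-C10 becomes a double bond, and O5-C2 becomes a single bond. In the product, N7 bears a positive formal charge and O6 a negative one. As drawn, the step is an addition of a proline enamine to an aldehyde.

What do you want to know now? What is the barrier, and does one number serve when you change the kind of energy or the zero of the count? Before any energy, fix the convention: energies are gas-phase electronic energy, measured from the separate molecules, unless said otherwise. The source of the structures and energies is OrbMol v2 (a neural network potential). Here the step faces a 7.7 kcal/mol barrier, in electronic energy, above the isolated molecules. The path began from one starting conformer.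

Now go from bare electronic energy to free energy. What does the treatment of low modes after Grimme do? It counts each vibration as lying between an oscillator and a free rotor, and the softer the vibration, the closer to the rotor. With that treatment the step faces a 23.9 kcal/mol barrier, in free energy (low modes after Grimme, 1 atm and 298 K), above the isolated molecules. In free energy, the barrier from the separated molecules stands 16.2 kcal/mol higher than in electronic energy.

Next, the zero. Where do you begin the count? You have the two molecules apart, or the pair that they form. From the partners' complex the electronic barrier is 13.8 kcal/mol higher than from the separated molecules. Electronic energy gives the saddle point a 21.5 kcal/mol barrier, in electronic energy, above the complex of both partners. Free energy gives it a 22.0 kcal/mol barrier, in free energy, above the partners' complex.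

And the product side? The step has a 2.5 kcal/mol reaction energy, in electronic energy, between the minima at either end (from the complex, not from the isolated molecules). The potential was fitted to ωB97M-V/def2-TZVPD. The energy of the saddle point was lowered by three tenths of a kcal/mol, to agree with DFT on steps of this kind.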